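`C[C@@H:9]1[CH:4]=[C:8](C2CC2)[CH2:5][S:1]1(=O)=O`

Start with what hangs on the ring. The starting material is a five-membered ring with one sulfur in it, and that sulfur carries two oxygens. C9 sits directly on sulfur and carries a methyl group and one hydrogen. C5 sits on the other side of sulfur and is a plain methylene. C8 is the next ring atom along from C5, and it carries the cyclopropyl group. C4 carries only a hydrogen, and it is joined to C8 by the ring double bond. So the two carbons on sulfur differ by one methyl group, and the cyclopropyl group stands on neither of them.

The step as drawn is `C[C@@H:9]1[CH:4]=[C:8](C2CC2)[CH2:5][S:1]1(=O)=O>>C/[CH:9]=[CH:4]/[C:8](C1CC1)=[CH2:5].O=[S:1]=O`.

As drawn, from left to right, this step is a cheletropic loss of sulfur dioxide from a 3-sulfolene to a diene.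

Reading the drawing, C9-S1 and C5-S1 break, and sulfur leaves with its two oxygens as `O=S=O`. C4-C8 drops to a single bond. C9-C4 and C8-C5 each rise to a double bond, and that gives the diene `[CH2:5]=[C:8](/[CH:4]=[CH:9]/C)C1CC1`. The methyl group stays on C9 and the cyclopropyl group stays on C8.

What can be made of this from the drawing alone? A forecaster saw only the structures and the bonds that change. The forecaster reasoned that the methyl group on C9 would weaken C9-S1 and make it willing to lengthen. It expected C5-S1, on the unsubstituted methylene, to be the stronger bond. C9-S1 should therefore stretch first, with C5-S1 following. The forecaster pictured both bonds going in a single pericyclic event, so the path should pass one saddle and should not pause at an intermediate. It reasoned that the transition state should lie midway, with the bonds to sulfur partly broken and the diene partly formed. The forecaster guessed a figure for the barrier as well. It reasoned that a sulfolene with an alkyl group at a breaking carbon would need heating and would still be no hard case.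

Now for the calculation. The level is B3LYP-D3(BJ)/def2-SVP in the gas phase and the energies are given in electronic energy, unless something else is named; a barrier is counted from the minimum at the reactant end of the path. By bond order is meant the Wiberg bond order in the IAO basis, by charge the IAO charge.

Three things matter to me on the way along the path: where the top of the climb lies, what it costs, and how the two bonds to sulfur compare there. The place to look is sulfur and its two carbon neighbours, so I read those two bonds at each stop. At 3% of the stretch of the path in which the bonds change the electronic energy at B3LYP-D3(BJ)/def2-SVP in the gas phase is 4.8 kcal/mol above the minimum at the reactant end of the path, with C9-S1 at 1.92 Å (bond order 0.67), C5-S1 at 1.85 Å (0.72).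

Where, then, is the top of the climb? The transition state lies at 57% of the stretch of the path in which the bonds change. At 57% of the stretch of the path in which the bonds change the electronic energy at B3LYP-D3(BJ)/def2-SVP in the gas phase is 18.3 kcal/mol above the minimum at the reactant end of the path, with C9-S1 at 2.48 Å (bond order 0.27), C5-S1 at 2.13 Å (0.46).

What does it cost to get there? The calculation gives an 18.3 kcal/mol barrier in electronic energy above the minimum at the reactant end of the path at B3LYP-D3(BJ)/def2-SVP in the gas phase. Beside it stands a 32.8 kcal/mol barrier in electronic energy above the minimum at the reactant end of the path at ωB97M-V/def2-TZVP//B3LYP-D3(BJ)/def2-SVP in the gas phase. On the height of the climb, the blind forecast of 35.0 kcal/mol for the barrier in electronic energy above the minimum at the reactant end of the path at B3LYP-D3(BJ)/def2-SVP in the gas phase was 16.7 kcal/mol too high.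

As for where the top sits, the blind forecast that the transition state would be central holds: judged by how far the bond changes have come, the transition state is central.

Now the two bonds to sulfur, side by side. At the transition state, C9-S1 is further along than C5-S1. Taking each bond on its own, C9-S1 is half changed at 47% of the stretch of the path in which the bonds change, and C5-S1 is half changed at 61% of that stretch. The blind forecast that C9-S1 would change before C5-S1 along the path has the numbers leaning in its favour: they put C9-S1 ahead, though not by enough on every measure for a firm call.

What about the shape of the whole path? The forecast that the path would run in one stage holds: along the path the bonds change in one stage.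

Past the top, the same two bonds to sulfur are still the ones to read. At 99% of the stretch of the path in which the bonds change the electronic energy at B3LYP-D3(BJ)/def2-SVP in the gas phase is 9.2 kcal/mol above the minimum at the reactant end of the path, with C9-S1 at 2.88 Å (bond order 0.04), C5-S1 at 2.72 Å (0.10).

At 99% of that stretch the path is not yet at its end: the energy there lies 6.9 kcal/mol above the minimum at the product end of the path. The step has a reaction energy in electronic energy between the minima at the two ends of the path at B3LYP-D3(BJ)/def2-SVP in the gas phase that comes to 2.3 kcal/mol. B3LYP-D3(BJ)/def2-SVP puts this step's reaction energy too low: on the same geometries ωB97M-V/def2-TZVP gives +14.9 kcal/mol.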